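I have this ring with an aryl group on it: what changes when it loses carbon dioxide, and how much does the barrier depend on the calculation behind it?

Begin with what sits at the reacting atoms in the reaction as drawn: `CC(C)(C)Oc1cccc(-[c:7]2[n:2][s:6][c:9](=O)[o:8]2)c1>>CC(C)(C)Oc1cccc([C:7]#[N+:2][S-:6])c1.O=[C:9]=[O:8]`. As drawn, from left to right, this step is a loss of carbon dioxide from a 1,3,4-oxathiazol-2-one to a nitrile sulfide.

Let us read the reactant slowly. C7 carries the aryl group, a benzene ring with a tert-butoxy group on it. One ring carbon stands between the carbon bonded to C7 and the carbon bearing that ether oxygen. The heterocycle has five atoms: C7, N2, S6, C9 and O8, and the bond from O8 to C7 closes it. C9 also carries a carbonyl oxygen outside the ring. N2 has C7 and S6 as its neighbours, S6 has N2 and C9, and O8 has C7 and C9. None of these five atoms bears a hydrogen, and the reactant as drawn has no formal charges.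

Now the changes. Two bonds break, C7-O8 and S6-C9, and you can see on the drawing that these two cuts take C9 and O8 out of the ring as one unit, with the carbonyl oxygen still on C9. C9-O8 rises to a double bond, which gives carbon dioxide. C7-N2, a double bond in the reactant as drawn, is a triple bond in the nitrile sulfide. There, N2 bears a formal positive charge and S6, now a terminal atom, a formal negative charge. The aryl group and its tert-butoxy group are the same on both sides.

Barriers from the reactant at its lowest located minimum, in electronic energy, in the gas phase, on geometries optimised at B3LYP-D3(BJ)/def2-SVP. This step's barrier reads 32.7 kcal/mol at B3LYP-D3(BJ)/def2-SVP and 32.2 kcal/mol at B3LYP-D3(BJ)/def2-TZVP, a move by -0.5 kcal/mol. That move has a median of -0.6 kcal/mol in its class (97 steps computed alike) and runs from -0.8 kcal/mol to -0.3 kcal/mol in eight of ten: this step lies inside that span. In eight of ten or more of these steps the class's median, added to the barrier at B3LYP-D3(BJ)/def2-SVP, gave the barrier at B3LYP-D3(BJ)/def2-TZVP to within 0.3 kcal/mol: on a next step of the class computed alike allow for that much. On this step itself 32.7 kcal/mol with the median added gives 32.1 kcal/mol, 0.1 kcal/mol from the 32.2 kcal/mol at B3LYP-D3(BJ)/def2-TZVP: within that allowance. On the same geometries the more reliable ωB97M-V/def2-TZVP gives this step a barrier of 40.7 kcal/mol.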